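`CO[C:2](=O)[C@:9]1(C)[CH:5]=[CH:3][CH:6]=[C:7]1C(F)(F)F`

Bonds to make and break, by label: C2-C7 to make, C2-C9 to break, reading `CO[C:2](=O)[C@:9]1(C)[CH:5]=[CH:3][CH:6]=[C:7]1C(F)(F)F>>CO[C:2](=O)[C@:7]1(C(F)(F)F)[C:9](C)=[CH:5][CH:3]=[CH:6]1`. As drawn, from left to right, this step is a [1,5]-sigmatropic shift of an acyl group around a cyclopentadiene ring. The reactant `CO[C:2](=O)[C@:9]1(C)[CH:5]=[CH:3][CH:6]=[C:7]1C(F)(F)F` is a five-membered carbon ring, and going round it gives C9, C5, C3, C6, C7 and back to C9. C9 is the one ring carbon with four single bonds, and it is the stereocentre of the molecule. It carries a methyl group and the methyl ester group, and the ester is attached through its carbonyl carbon, C2. C5, C3 and C6 carry one hydrogen each. C7 carries the trifluoromethyl group and has no hydrogen. The ring's two double bonds are C3-C5 and C7-C6, with C6-C3 as the single bond between them, and C9-C5 is a single bond as drawn.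

So C2 sits on C9 in the reactant and has C7, a ring neighbour of C9, as its new partner. Both ring carbons at the ends of this change carry a substituent beyond the ring: methyl on C9, trifluoromethyl on C7. The two oxygens of the ester stay on C2 in both structures.

Around the ring the bonding has to change as well. C9-C5 rises to a double bond, and C6-C3 rises to a double bond. C7-C6 drops to a single bond, and C3-C5 drops to a single bond. New in the product `CO[C:2](=O)[C@@:7]1(C(F)(F)F)[CH:6]=[CH:3][CH:5]=[C:9]1C`: C7 now bears the ester group and the trifluoromethyl group and is the stereocentre, and C9, with its methyl group, stands in a double bond.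

In this class one molecule passes through the saddle point; level, geometries and harmonic frequencies: B3LYP-D3(BJ)/def2-SVP, gas phase; both barriers count from the reactant at its lowest located minimum. The energy that vibrations keep at absolute zero, the zero-point energy, differs between starting point and saddle point: that difference is added. The barrier goes from 33.1 kcal/mol in electronic energy to 31.6 kcal/mol with zero-point energy: by -1.5 kcal/mol. In the 145 reactions counted for this class the median correction is -1.0 kcal/mol, four in five from -1.5 kcal/mol to -0.8 kcal/mol. A margin of 0.5 kcal/mol around the electronic barrier less 1.0 kcal/mol took in at least four in five of these reactions: keep it for a further reaction. Here: 32.1 kcal/mol with the median correction, 31.6 kcal/mol by the calculation: 0.5 kcal/mol apart, inside the margin.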